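What does this step join to what, atom by atom, and which groups stand at the atoms that react?

On the azide side, `Fc1ccc([N:1]=[N+:5]=[N-:6])cc1`, N1 carries a benzene ring with a fluorine atom para to it, N5 is the middle nitrogen with a formal plus charge, and N6 is the terminal nitrogen with a formal minus charge. On the other reactant, `CS[C:7]#[C:8]C`, C7 carries a sulfur atom that bears a methyl group, and C8 carries a methyl group of its own. The product side holds one molecule, `CS[c:7]1[n:6][n:5][n:1](-c2ccc(F)cc2)[c:8]1C`. As drawn, from left to right, this step is a 1,3-dipolar cycloaddition of an azide to an alkyne.

Nothing is split off: the atoms of the product are those of the two reactants. Two bonds form. N1-C8 is new and joins the nitrogen bearing the fluorophenyl group to the carbon bearing the methyl group. N6-C7 is new and joins the terminal nitrogen to the carbon bearing sulfur. No bond breaks as drawn. C7 and C8 share a triple bond in the reactant, and in the product the same two atoms are neighbours in a ring. That ring is a triazole with five members, running C7, N6, N5, N1, C8, with three nitrogen atoms in a row and two carbon atoms. The product is drawn with no formal charges. The fluorophenyl group on N1 and the methyl group on C8 stand on adjacent ring atoms, and the methylsulfanyl group on C7 stands next to N6.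

The energies are electronic, in the gas phase; reaction energies are differences between the separate, relaxed molecules of the two sides; the geometries come from B3LYP-D3(BJ)/def2-SVP and stay the same at both levels. The reaction energy of this step is -61.2 kcal/mol at B3LYP/def2-SVP, -69.4 kcal/mol at B3LYP-D3(BJ)/def2-SVP: a shift of -8.2 kcal/mol. In this class, with 427 steps counted, the shift has its median at -6.7 kcal/mol; -8.2 kcal/mol to -5.3 kcal/mol holds eight of ten; among those counted, this step lies at the lower end of that span. With a further step of this class in hand, take 6.7 kcal/mol off the value at B3LYP/def2-SVP, and the result estimates that step's reaction energy at B3LYP-D3(BJ)/def2-SVP, give or take 1.5 kcal/mol (how far that span reaches from its median); that margin is on the change of level alone. On this step: -61.2 kcal/mol less 6.7 kcal/mol gives -67.9 kcal/mol, where B3LYP-D3(BJ)/def2-SVP gives -69.4 kcal/mol, 1.5 kcal/mol away, inside the margin.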